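`COC(=O)c1ncc[c:9](=[O:2])[nH:5]1.[OH2:7]`

One group is the entire change here: the ring carbon bonded to N5 carries a methoxycarbonyl group in `COC(=O)c1nccc(=O)[nH]1` and a methyl group in `Cc1nccc(=O)[nH]1`. Everything else is shared, and you can read the step off the drawn reaction, `COC(=O)c1ncc[c:9](=[O:2])[nH:5]1.[OH2:7]>>COC(=O)c1ncc[c:9]([OH:2])[n:5]1.[OH2:7]`. The water oxygen O7 takes up H5 from N5 and gives its own H7 to O2. So H5-O7 and O2-H7 form, H5-N5 and O7-H7 break, and C9-O2 drops to a single bond. Where does the varied group sit relative to all this? It stands on the ring carbon next to N5, and N5 loses a bond. What does the swap do to the barrier, and what does it do to each reacting bond at the transition state?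

Fix the convention for energies: the setting, unless another is named: electronic energy, ωB97M-V/def2-TZVP//B3LYP-D3(BJ)/ma-def2-SVP (with p functions on hydrogen), a conductor-like polarizable continuum model of water, with a barrier measured from the separated molecules; the geometries were optimised in that medium too. In the calculation, going from the methoxycarbonyl member to the methyl member raises the barrier in electronic energy above the separated molecules at ωB97M-V/def2-TZVP//B3LYP-D3(BJ)/ma-def2-SVP (with p functions on hydrogen) in a conductor-like polarizable continuum model of water by 1.9 kcal/mol, from 10.0 kcal/mol to 11.9 kcal/mol.

Now you open up the two transition states. For those, the bond orders are of Wiberg's kind, in the IAO basis and the charges are IAO charges, at B3LYP-D3(BJ)/ma-def2-SVP (with p functions on hydrogen), and the transition state is central in both members. Start with the bond at N5, the atom beside the group: H5-N5 at the transition state of the methyl member, 1.37 Å, is shorter than that bond at the transition state of the methoxycarbonyl member, 1.43 Å. Then take H5-O7, the bond that same hydrogen forms to water: H5-O7 at the transition state of the methyl member, 1.16 Å, is longer than that bond at the transition state of the methoxycarbonyl member, 1.12 Å. Now the other hydrogen, H7, passing from O7 to O2: O7-H7 at the transition state of the methoxycarbonyl member, 1.09 Å, is shorter than that bond at the transition state of the methyl member, 1.16 Å, and O2-H7 at the transition state of the methyl member, 1.29 Å, is shorter than that bond at the transition state of the methoxycarbonyl member, 1.40 Å.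

How far has each bond come inside one member? Take the methoxycarbonyl member: H5-N5 is further along than O7-H7 at the transition state of the methoxycarbonyl member, and at the transition state of the methoxycarbonyl member, O7-H7 and O2-H7 are about equally far along. Turn to the methyl member: at the transition state of the methyl member, O7-H7 is less advanced than H5-N5, and at the transition state of the methyl member, H5-O7 is further along than O2-H7.

Does charge differ on a reacting atom? Look at the water oxygen: the charge on O7 at the transition state of the methoxycarbonyl member, -0.59 e, is more positive than that at the transition state of the methyl member, -0.65 e. On the other reacting atoms, the two members are about the same in the charge on H5, the charge on N5, the charge on O2 and the charge on H7, all at the transition state.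

Where does each step end in the calculation? The reaction energy in electronic energy between the separate, relaxed molecules of the two sides at ωB97M-V/def2-TZVP//B3LYP-D3(BJ)/ma-def2-SVP (with p functions on hydrogen) in a conductor-like polarizable continuum model of water for the methyl member, 5.8 kcal/mol, is higher than that for the methoxycarbonyl member, 4.0 kcal/mol.

And the O7-H7 distance at the transition state, set beside the barrier?

In this pair the lower barrier in electronic energy above the separated molecules at ωB97M-V/def2-TZVP//B3LYP-D3(BJ)/ma-def2-SVP (with p functions on hydrogen) in a conductor-like polarizable continuum model of water goes with the shorter O7-H7 distance at the transition state.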